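`[N-:1]=[N+:5]=[O:8].COC[C:6](C)=[CH2:7]`

The alkene carbon C6 carries a methyl group and a methoxymethyl group, and its partner C7 is a methylene end. Facing them stands nitrous oxide, with N1 and O8 at its two ends and N5 in the middle. The step as drawn is `[N-:1]=[N+:5]=[O:8].COC[C:6](C)=[CH2:7]>>COC[C@@:6]1(C)[O:8][N:5]=[N:1][CH2:7]1`.

As drawn, from left to right, this step is a 1,3-dipolar cycloaddition of nitrous oxide to an alkene.

Which bonds must change? O8-C6 forms on the substituted carbon, and N1-C7 forms on the methylene end. C6-C7 drops to a single bond, and O8-N5 drops to a single bond as well. The product is a ring of five atoms that holds O8, N5, N1, C7 and C6.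

Where does the geometry come from? The saddle point and the minima on both sides were optimised at B3LYP-D3(BJ)/def2-SVP. At the saddle point the reacting atoms form a ring of five atoms. Every other level here is a single point on those structures.

How high is the barrier at the geometry's own level? To fix the terms, here the level is B3LYP-D3(BJ)/def2-SVP in the gas phase, energies are told in electronic energy and a barrier is measured from the separated molecules, save where something else is named. The calculation gives a barrier of 22.6 kcal/mol above the separated molecules, in electronic energy at B3LYP-D3(BJ)/def2-SVP in the gas phase.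

What do the single points give for the same saddle point? The first brings a barrier of 25.4 kcal/mol above the separated molecules, in electronic energy at B3LYP/6-31G(d)//B3LYP-D3(BJ)/def2-SVP in the gas phase. The second brings a barrier of 26.0 kcal/mol above the separated molecules, in electronic energy at B3LYP-D3(BJ)/def2-TZVP//B3LYP-D3(BJ)/def2-SVP in the gas phase. A new name then enters, with a barrier of 25.3 kcal/mol above the separated molecules, in electronic energy at M06-2X/6-31G(d)//B3LYP-D3(BJ)/def2-SVP in the gas phase. Its partner in the series has a barrier of 27.2 kcal/mol above the separated molecules, in electronic energy at M06-2X/6-311+G(d,p)//B3LYP-D3(BJ)/def2-SVP in the gas phase. The series closes with a barrier of 30.8 kcal/mol above the separated molecules, in electronic energy at ωB97X-D/def2-TZVP//B3LYP-D3(BJ)/def2-SVP in the gas phase.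

What of the balance between the two sides of the step? The geometry's own level has a reaction energy of -10.4 kcal/mol between the separate, relaxed molecules of the two sides, in electronic energy at B3LYP-D3(BJ)/def2-SVP in the gas phase. The single points, in the same order, begin with a reaction energy of -10.9 kcal/mol between the separate, relaxed molecules of the two sides, in electronic energy at B3LYP/6-31G(d)//B3LYP-D3(BJ)/def2-SVP in the gas phase. Next stands a reaction energy of -6.1 kcal/mol between the separate, relaxed molecules of the two sides, in electronic energy at B3LYP-D3(BJ)/def2-TZVP//B3LYP-D3(BJ)/def2-SVP in the gas phase. The new name brings a reaction energy of -20.4 kcal/mol between the separate, relaxed molecules of the two sides, in electronic energy at M06-2X/6-31G(d)//B3LYP-D3(BJ)/def2-SVP in the gas phase. Its partner has a reaction energy of -16.3 kcal/mol between the separate, relaxed molecules of the two sides, in electronic energy at M06-2X/6-311+G(d,p)//B3LYP-D3(BJ)/def2-SVP in the gas phase. The series closes with a reaction energy of -10.1 kcal/mol between the separate, relaxed molecules of the two sides, in electronic energy at ωB97X-D/def2-TZVP//B3LYP-D3(BJ)/def2-SVP in the gas phase.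

How far does each single point stand from the barrier at the geometry's own level? Taking them in the same order, from B3LYP-D3(BJ)/def2-SVP to B3LYP/6-31G(d)//B3LYP-D3(BJ)/def2-SVP the barrier, counted from the separated molecules, rises by 2.8 kcal/mol; both barriers are in electronic energy in the gas phase. Next, from B3LYP-D3(BJ)/def2-SVP to B3LYP-D3(BJ)/def2-TZVP//B3LYP-D3(BJ)/def2-SVP the barrier, counted from the separated molecules, rises by 3.4 kcal/mol; both barriers are in electronic energy in the gas phase. Then, from B3LYP-D3(BJ)/def2-SVP to M06-2X/6-31G(d)//B3LYP-D3(BJ)/def2-SVP the barrier, counted from the separated molecules, rises by 2.7 kcal/mol; both barriers are in electronic energy in the gas phase. For its partner, from B3LYP-D3(BJ)/def2-SVP to M06-2X/6-311+G(d,p)//B3LYP-D3(BJ)/def2-SVP the barrier, counted from the separated molecules, rises by 4.6 kcal/mol; both barriers are in electronic energy in the gas phase. Finally, from B3LYP-D3(BJ)/def2-SVP to ωB97X-D/def2-TZVP//B3LYP-D3(BJ)/def2-SVP the barrier, counted from the separated molecules, rises by 8.2 kcal/mol; both barriers are in electronic energy in the gas phase.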